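The forecaster could see the two drawn structures, the list of bonds that change, and the level and medium of the calculation; it saw no energy, no distance and no bond order. The reactant `C[c:4]1[c:8](N)[cH:5][nH][c:7]1O` is a five-membered ring holding one nitrogen atom. C7 carries the hydroxyl group, C4 the methyl group, C8 the amino group and C5 a hydrogen atom, and both C7 and C5 are joined to the ring nitrogen. In the product `C[C:4]1=[C:8](N)[CH:5]2N[C:7]12O` a new bond C7-C5 forms across the ring. This closes a three-membered ring of C7, C5 and the nitrogen atom, fused to a four-membered ring of C7, C4, C8 and C5.

The forecaster reasoned that the ring would give up all of its cyclic stabilization on the way to a product with an isolated double bond. It reasoned that two small fused rings should place the product high above the reactant. The forecaster thought that the amino group, the hydroxyl group and the nitrogen lone pair could take away some of the cost, but that they could not offset it. From the high product the forecaster inferred that the transition state should resemble it, with the new bond already advanced. The expected barrier was set accordingly.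

The first question for the calculation is the geometry at the saddle point. The calculation gives C7-C5 measuring 1.90 Å at the transition state, and the closed bond appears as C7-C5 measuring 1.48 Å at the product end of the path. On how the electrons are counted, the bond orders are of Wiberg's kind, in the IAO basis and the charges are IAO charges. By that count the calculation gives a bond order of 0.49 for C7-C5 at the transition state, and C7-C5 has covered 47% of the way to its product bond order. The other three bonds of the four-membered ring show a bond order of 0.99 for C7-C4, a bond order of 1.54 for C8-C4 and a bond order of 1.02 for C8-C5. The two carbon atoms that join carry a charge of 0.26 e on C7 at the reactant end of the path and a charge of -0.19 e on C5. At the saddle point the calculation finds a charge of 0.40 e on C7 at the transition state and a charge of -0.33 e on C5. As for the course of the reaction, the path runs in one stage.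

The energies come next, and a convention applies to them: unless something else is named, an energy here is an electronic energy at B3LYP-D3(BJ)/def2-SVP in the gas phase, and a barrier is counted from the minimum at the reactant end of the path. For the climb the calculation gives a barrier of 84.5 kcal/mol in electronic energy above the minimum at the reactant end of the path at B3LYP-D3(BJ)/def2-SVP in the gas phase. For the step from end to end it gives a reaction energy of 69.4 kcal/mol in electronic energy between the minima at the two ends of the path at B3LYP-D3(BJ)/def2-SVP in the gas phase.

The verdicts can now be taken item by item. On the distance across the ring: the blind forecast of 2.05 Å for C7-C5 at the transition state came out 0.15 Å too long, which counts as a hit. On the place of the transition state along the path: the blind forecast that the transition state would be late does not hold: the transition state is central. On the barrier: the blind forecast of 72.0 kcal/mol for the barrier in electronic energy above the minimum at the reactant end of the path at B3LYP-D3(BJ)/def2-SVP in the gas phase came out 12.5 kcal/mol too low.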